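Right, everybody, look at the board with me: `CC(C)C/[CH:7]=[CH:3]/[CH2:9][Se@@:2](C)=[O:4]>>CC(C)C[C@@H:7]([CH:3]=[CH2:9])[O:4][Se:2]C`. On the left, C7 carries an isobutyl group and one hydrogen, and a double bond joins it to C3. C3 has one hydrogen of its own and a single bond to C9. C9 is a methylene carbon, and it is bonded to Se2. Se2 in turn carries a methyl group and the oxygen O4, and you see O4 drawn with a double bond to selenium. Now read the right side the same way. C7 still has its isobutyl group and its hydrogen, and O4 now sits on C7. C3 and C9 make up a vinyl group at the end of the chain. Se2 has kept its methyl group and its bond to O4, and C9 is no longer bonded to it.

You can list the changes yourself. C7-O4 forms and C9-Se2 breaks. C3-C9 rises to a double bond, C7-C3 drops to a single bond, and Se2-O4 drops to a single bond. Trace those bonds with your finger and you walk round C7, C3, C9, Se2 and O4; at the transition state these reacting atoms form a ring of five atoms. What kind of step is this, then? The step drawn here, read from left to right, is a [2,3]-sigmatropic rearrangement of an allylic sulfoxide or selenoxide (the Mislow-Evans type).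

From here on you follow the computed path, and two conventions go on the board. Unless something else is named, barriers are counted from the minimum at the reactant end of the path and given in electronic energy, in the gas phase, at B3LYP-D3(BJ)/def2-SVP. Charges are IAO charges and bond orders are Wiberg bond orders in the IAO basis. Keep your eye on C7-O4 and on C9-Se2: once 24% of the stretch of the path in which the bonds change lies behind, the electronic energy at B3LYP-D3(BJ)/def2-SVP in the gas phase has come to 4.9 kcal/mol above the minimum at the reactant end of the path; C7-O4 measures 2.41 Å (bond order 0.13), C9-Se2 measures 2.23 Å (0.64).

Where does the transition state lie? The transition state comes at 48% of the stretch of the path in which the bonds change. And how far have the bond orders moved there? At the transition state the two forming and breaking bonds stand, on average, at 39% of their change in bond order; under 40% counts as early and over 60% as late, so it is early; the per cent of the stretch measures something else, the place on the way. Along the path the bonds change in one stage. How high is that transition state? The calculation gives a 7.5 kcal/mol barrier at B3LYP-D3(BJ)/def2-SVP in the gas phase, in electronic energy, above the minimum at the reactant end of the path. Right beside it stands a second computed figure, a 15.3 kcal/mol barrier at ωB97M-V/def2-TZVP//B3LYP-D3(BJ)/def2-SVP in the gas phase, in electronic energy, above the minimum at the reactant end of the path.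

Go on along the path and look at C7-O4 and C9-Se2 once more: once 100% of the stretch of the path in which the bonds change lies behind, the electronic energy at B3LYP-D3(BJ)/def2-SVP in the gas phase has come to 8.6 kcal/mol below the minimum at the reactant end of the path; C7-O4 measures 1.48 Å (bond order 0.89), C9-Se2 measures 2.98 Å (0.05). From the point at 100% of that stretch the energy has 7.6 kcal/mol yet to fall to the minimum at the product end of the path. For the step as a whole, the calculation finds a -16.2 kcal/mol reaction energy at B3LYP-D3(BJ)/def2-SVP in the gas phase, in electronic energy, between the minima at the two ends of the path.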